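`CC[B:8](CC)[CH2:7]/[CH:5]=[CH:1]/OC(F)(F)F>>CC[B:8](CC)[C@@H:1](OC(F)(F)F)[CH:5]=[CH2:7]`

`CC/[CH:1]=[CH:5]/[CH2:7][B:8](CC)CC>>CC[C@H:1]([CH:5]=[CH2:7])[B:8](CC)CC`

The two reactions shown share their class: either one, taken from left to right as drawn, is a 1,3-borotropic shift of an allylboron compound.

One change separates the two structures: the group on C1 is trifluoromethoxy in the trifluoromethoxy member and ethyl in the ethyl member. Left-hand side of each reaction: C1 is an alkene carbon carrying that group and doubly bonded to C5; C5 is singly bonded to the methylene carbon C7, and C7 carries the boron atom B8 with its two ethyl substituents. Right-hand side of each: B8 is bonded to C1, which also bears one hydrogen, the varied group and C5, while C5 and C7 make up a terminal vinyl unit.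

Bond changes, the same in both members: the right-hand side has B8-C1, absent on the left-hand side, and B8-C7 is gone. C5-C1 drops to a single bond. C7-C5 rises to a double bond.

Now the varied group. Note to self: it is the one on C1, not an ethyl on boron. The trifluoromethoxy member attaches it through oxygen, the ethyl member through a methylene carbon. On both sides it stands directly on C1, an atom whose bonds change: on the left-hand side at one end of the double bond, on the right-hand side on the carbon that holds B8.

Both reaction energies are defined alike: the difference between the reactant and the product, each at its lowest located minimum, with the left-hand side subtracted; structures are not part of the comparison: reactants and products are the gas-phase ones in both media; the level B3LYP-D3(BJ)/def2-SVP and electronic energy are common to the four reaction energies; two reaction energies within 1.0 kcal/mol of each other are too close to call; otherwise the more negative one is named as the lower.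

In the gas phase the reaction energy of the trifluoromethoxy member is 0.5 kcal/mol and that of the ethyl member 3.3 kcal/mol; the trifluoromethoxy member's reaction energy is the lower of the two, by 2.8 kcal/mol.

The trifluoromethoxy member has a reaction energy of -0.1 kcal/mol in a conductor-like polarizable continuum model of acetonitrile, the ethyl member one of 3.4 kcal/mol, so that the trifluoromethoxy member lies 3.5 kcal/mol lower.

The difference, the ethyl member's reaction energy less the trifluoromethoxy member's, is itself a reaction energy: that of a formal exchange, the ethyl member's reaction run forwards and the trifluoromethoxy member's run backwards.

The trifluoromethoxy member's reaction energy shifts by -0.6 kcal/mol between the gas phase and the conductor-like model of acetonitrile; the ethyl member's shifts by +0.1 kcal/mol: the difference goes from +2.8 kcal/mol to +3.5 kcal/mol, a change of 0.7 kcal/mol.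

In this class, where 88 pairs of 89 reactions are counted, signs aside, the median is 0.3 kcal/mol for a reaction energy's shift and 0.4 kcal/mol for a difference's change, and 0.7 kcal/mol bounds the change in eight pairs out of ten; a lower member can be named in the gas phase in 69 pairs: in the conductor-like model of acetonitrile the same member is lower in 68, the other in none, and the call is too close in 1; this pair is part of that count.

Given a further pair from this class, estimate the difference in the conductor-like model of acetonitrile by the one in the gas phase; eight times out of ten the two lie within 0.7 kcal/mol; the ranking is kept in 68 of 69 ranked pairs; for a single reaction energy the median shift, 0.3 kcal/mol, is not above the 0.4 kcal/mol by which a difference changes; whether the continuum model is right in itself, these counts do not say.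

For this pair the rule is off by 0.7 kcal/mol, a miss within the 0.7 kcal/mol that covers eight pairs in ten; and the trifluoromethoxy member keeps the lower reaction energy from the gas phase to the conductor-like model of acetonitrile.

How often such an estimate holds was counted on some computed cases of the class; for further cases it may hold less often.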